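`[CH2:8]=[CH:6][CH:9]=[CH2:1].FC[CH:7]=[O:4]>>FC[C@@H:7]1[CH2:8][CH:6]=[CH:9][CH2:1][O:4]1`

`Br/[CH:1]=[CH:9]/[CH:6]=[CH2:8].FC[CH:7]=[O:4]>>FC[C@@H:7]1[CH2:8][CH:6]=[CH:9][C@@H:1](Br)[O:4]1`

One class holds both reactions shown: taken from left to right as drawn, either one is a hetero-Diels-Alder reaction of a diene with a heterodienophile.

Both reactions use the same aldehyde, `[O:4]=[CH:7]CF`, and both close a six-membered ring of C7, C8, C6, C9, C1 and O4. The hydrogen member has the diene `[CH2:8]=[CH:6][CH:9]=[CH2:1]` and the aldehyde on its left-hand side, and the single ring compound `FC[C@@H:7]1[CH2:8][CH:6]=[CH:9][CH2:1][O:4]1` on its right-hand side. The bromo member has the diene `[CH2:8]=[CH:6]/[CH:9]=[CH:1]/Br` and the same aldehyde on the left, and `FC[C@@H:7]1[CH2:8][CH:6]=[CH:9][C@@H:1](Br)[O:4]1` on the right. In both members, the right-hand side has two new bonds, C8-C7 and C1-O4. C8-C6, C9-C1 and C7-O4 each drop to a single bond, and C6-C9 rises to a double bond. The one change of group is on C1, where the bromo member carries a bromine in place of one of the two hydrogens of the hydrogen member. On the left-hand side that bromine stands on the end carbon of the diene, and on the right-hand side on the ring carbon bonded to O4, so on both sides it sits directly on an atom whose bonds change.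

The four reaction energies are electronic energies, computed for the gas phase; right-hand side less left-hand side, taken between the separate, relaxed molecules of the two sides: that is either member's reaction energy; reaction energies are ranked with their signs, the more negative being the lower, and not ranked at 1.0 kcal/mol or less apart; reactants and products keep the structures optimised at B3LYP-D3(BJ)/def2-SVP, at whichever level their energy is computed.

The hydrogen member has a reaction energy of -30.0 kcal/mol at B3LYP-D3(BJ)/def2-SVP, the bromo member one of -37.0 kcal/mol; the bromo member's reaction energy is the lower of the two, by 7.0 kcal/mol.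

The reaction energies at ωB97M-V/def2-TZVP are -29.8 kcal/mol (the hydrogen member) and -35.7 kcal/mol (the bromo member); the bromo member's reaction energy is the lower of the two, by 5.9 kcal/mol.

On paper, the bromo member's reaction forwards and the hydrogen member's backwards add up to an exchange, whose energy is the bromo member's reaction energy less the hydrogen member's.

The step from B3LYP-D3(BJ)/def2-SVP to ωB97M-V/def2-TZVP changes the reaction energy of the hydrogen member by +0.2 kcal/mol and that of the bromo member by +1.3 kcal/mol; the difference was -7.0 kcal/mol and becomes -5.9 kcal/mol: a change of 1.1 kcal/mol.

Within the class (1,499 counted pairs from 1,358 reactions), by size, reaction energies shift by 1.3 kcal/mol in the median and differences change by 0.5 kcal/mol; eight in ten differences change by no more than 1.3 kcal/mol; for the 1,075 pairs that can be ranked at B3LYP-D3(BJ)/def2-SVP, the ranking at ωB97M-V/def2-TZVP is the same in 960, reversed in 2 and too close to call in 113; this pair is one of the pairs counted for the class.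

For a pair of the class that was not counted, take the difference as it stands at B3LYP-D3(BJ)/def2-SVP and use that value at ωB97M-V/def2-TZVP: eight pairs out of ten stay within 1.3 kcal/mol; the ranking is kept in 960 of 1,075 ranked pairs; one reaction energy alone shifts by 1.3 kcal/mol in the median, at least double the 0.5 kcal/mol of a difference; the accuracy of either level is not what these counts test.

This pair: a change of 1.1 kcal/mol in the difference, within the 1.3 kcal/mol that covers eight pairs in ten; and the bromo member keeps the lower reaction energy from B3LYP-D3(BJ)/def2-SVP to ωB97M-V/def2-TZVP.

How often such an estimate holds was counted on some computed cases of the class; for further cases it may hold less often.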